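The forecaster could see the two drawn structures, the list of bonds that change, and the method and medium; it could see no energy, no length and no bond order from the calculation. The reactant is `C[O:3][NH:1]/[CH:6]=[CH:7]\[C-:8]=[NH2+:9]` and the product is `[H]/[N:1]=[CH:6]/[CH:7]=[C:8](\[O:3]C)[NH2:9]`. As drawn, the methoxy oxygen O3 sits on N1 in the reactant and on C8 in the product. C8 carries the formal negative charge, and its neighbour N9 the formal positive one. The product is drawn without formal charges. Between N1 and C8 lie C6 and C7, joined by a double bond that places N1 and C8 on the same side. C8-O3 forms and O3-N1 breaks, the drawn double bonds shift along the chain from N1 to C8, and C8-N9 drops to a single bond.

The forecaster pictured the step as a substitution at oxygen inside one molecule. It reasoned that the carbanion carbon would attack O3 while the bond from O3 to nitrogen would give way in the same motion. The forecaster argued that the carbanion should be a strong nucleophile, that the nitrogen-oxygen bond should be weak, and that the push from the iminium nitrogen should assist the attack (a mistake for the drawn iminium, which is an acceptor; N9 has a lone pair to push only in the aminocarbene resonance form). Against this the forecaster thought that the cyclic arrangement of the reacting atoms would cost energy and that substitution at oxygen would demand a compressed geometry. From these two sides it reasoned toward a barrier that should be neither very small nor prohibitive. The forecaster expected a strong release of energy, because a fragile bond would be traded for a robust one and the separated charges would collapse. For the geometry it reasoned that the forming bond should still be long and that the breaking bond should be stretched only partway from its normal length. The forecaster judged both partial bonds to be engaged and the conjugated framework to be partway between its two patterns, so that the transition state should be central.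

The geometry comes before the energy. In the optimised reactant minimum the bond to be broken appears as O3-N1 at 1.38 Å at the reactant end of the path. The saddle point has O3-N1 at 1.77 Å at the transition state. The forecast of 1.75 Å for O3-N1 is 0.02 Å shorter than the calculated value and counts as a hit. The partner contact is found as C8-O3 at 2.03 Å, and the finished bond as C8-O3 at 1.34 Å at the product end of the path. On the carbon-oxygen distance, the blind forecast of 2.05 Å for C8-O3 at the transition state is 0.02 Å longer than the calculated value and counts as a hit.

How far has the bonding changed at this point? A convention is needed here: charges are IAO charges and bond orders are Wiberg bond orders in the IAO basis, at B3LYP-D3(BJ)/def2-SVP. The two reacting contacts appear as C8-O3 with a bond order of 0.41 at the transition state and O3-N1 with a bond order of 0.59. Along the chain the calculation finds C8-N9 with a bond order of 1.46, C6-N1 with a bond order of 1.33 and C7-C6 with a bond order of 1.48. The carbanion carbon starts as C8 with a charge of -0.19 e at the reactant end of the path and reaches the saddle point as C8 with a charge of 0.02 e at the transition state. Expressed as progress, C8-O3 has made 37% of its change in bond order, and O3-N1 has made 41% of its change in bond order. On average the two forming and breaking bonds stand at 39% of their change in bond order. As to where the saddle point lies on the path, the blind forecast that the transition state would be central does not hold: the transition state is early. In addition, the path has a single stage.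

What remains is the energy. For the energies, barriers are counted from the minimum at the reactant end of the path; unless something else is named they are given in electronic energy, in the gas phase, at M06-2X/def2-TZVP//B3LYP-D3(BJ)/def2-SVP. The two ends of the path are separated by a -71.6 kcal/mol reaction energy in electronic energy between the minima at the two ends of the path at M06-2X/def2-TZVP//B3LYP-D3(BJ)/def2-SVP in the gas phase. The climb to the saddle point comes out as a barrier of 39.9 kcal/mol in electronic energy above the minimum at the reactant end of the path at M06-2X/def2-TZVP//B3LYP-D3(BJ)/def2-SVP in the gas phase. The blind forecast of 22.0 kcal/mol for the barrier in electronic energy above the minimum at the reactant end of the path at M06-2X/def2-TZVP//B3LYP-D3(BJ)/def2-SVP in the gas phase lies 17.9 kcal/mol under the calculated value.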